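What a forecaster could see in this case is limited and worth stating. It had the drawn structures, the bonds that change, the level, the medium and the question asked; it had no computed number of any kind, neither a length nor an energy.

The step as drawn is `Cc1ccc([C@@H:1]([F:6])[CH2:4][SiH3:3])cc1>>Cc1ccc([CH:1]=[CH2:4])cc1.[F:6][SiH3:3]`. As drawn, from left to right, this step is a four-centre beta-elimination of a 2-substituted ethylsilane. Read from the structures, C1 bears F6, a hydrogen and a benzene ring with a methyl group opposite the point of attachment, and C4 is a methylene joined to C1 and to the silicon Si3. C1 is a stereocentre as drawn, and that centre is lost in the alkene. On the product side F6 sits on Si3 in a small separate molecule. Si3-F6 forms, Si3-C4 breaks, C1-F6 breaks, and C4-C1 rises to a double bond. The molecule is neutral, and no outside reagent appears on either side.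

The forecaster pictured silicon reaching across to the fluorine on C1. It reasoned that the two old bonds would break in one movement and that the new silicon-fluorine bond would form in that same movement. It argued that the ring on C1 and the silyl group on the neighbouring carbon should both stabilise a positive charge developing on C1. The forecaster thought that silicon should tolerate being loosely five-coordinate at the transition state. It reasoned that a four-centre passage with no outside Lewis acid would still exact a price, and it reasoned that the barrier should reflect that balance. For the geometry, the forecaster expected the silicon-carbon bond to be stretched beyond its normal length, since silicon could stay weakly bound while it engaged fluorine. The silicon-fluorine bond was expected to be well formed but still long beside its final value. The forecaster concluded that the aid to carbon-fluorine cleavage and the pull of the product side should leave the bond changes about equally shared among forming and breaking partners. It judged that the transition state should be central.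

With the forecast stated, the calculation can be taken item by item, and the energies need their frame. Unless something else is named, barriers are counted from the reactant at its lowest located minimum and given in electronic energy, in the gas phase, at ωB97M-V/def2-TZVP//B3LYP-D3(BJ)/def2-SVP. For the overall step the calculation gives a -13.8 kcal/mol reaction energy in electronic energy between the separate, relaxed molecules of the two sides at ωB97M-V/def2-TZVP//B3LYP-D3(BJ)/def2-SVP in the gas phase. The path to the transition state has a barrier of 29.2 kcal/mol in electronic energy above the reactant at its lowest located minimum at ωB97M-V/def2-TZVP//B3LYP-D3(BJ)/def2-SVP in the gas phase. The blind forecast of 30.0 kcal/mol for the barrier in electronic energy above the reactant at its lowest located minimum at ωB97M-V/def2-TZVP//B3LYP-D3(BJ)/def2-SVP in the gas phase was 0.8 kcal/mol too high, which counts as a hit.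

The optimised geometries speak to the lengths. For the new bond the calculation has Si3-F6 at 1.63 Å at the product end of the path, set against Si3-F6 at 1.88 Å at the transition state. The forecast of 1.85 Å for Si3-F6 was 0.03 Å too short, which counts as a hit. The bond that silicon gives up shows Si3-C4 at 1.90 Å at the reactant end of the path, then Si3-C4 at 2.05 Å at the transition state. The forecast of 2.15 Å for Si3-C4 was 0.10 Å too long, which counts as a hit. The carbon-fluorine bond shows C1-F6 at 1.40 Å at the reactant end of the path, then C1-F6 at 1.95 Å at the transition state.

How far each bond has moved is a separate question from its length, and the rest of the account turns on the electron distribution: charges are IAO charges and bond orders are Wiberg bond orders in the IAO basis, at B3LYP-D3(BJ)/def2-SVP. Fluorine shows -0.33 e on F6 at the reactant end of the path, then -0.52 e on F6 at the transition state. The silicon centre shows 0.62 e on Si3 at the reactant end of the path, then 0.78 e on Si3 at the transition state. The changing bonds appear as Si3-F6 with a bond order of 0.34, Si3-C4 with a bond order of 0.61 and C1-F6 with a bond order of 0.29. The two carbons show C4-C1 with a bond order of 1.25. The bond order of C1-F6 at the transition state, 0.29, is smaller than that of Si3-C4, 0.61. Si3-F6 has made 48% of its change in bond order at the transition state. Si3-C4 has made 34% of its change in bond order. C1-F6 has made 67% of its change in bond order. C1-F6 is further along than Si3-C4 at the transition state, and along the path C1-F6 changes before Si3-C4. Between these two breaking bonds, the changes are less equally shared than the forecaster expected. The path runs in one stage. The three forming and breaking bonds have made 50% of their change in bond order on average at the transition state. On the place of the saddle point along the path, the blind forecast that the transition state would be central holds: this is a central transition state.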